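`C/[C:9]([C:6](N)=[O:8])=[CH:1]\N`

The ring in which the bonds change holds four atoms at the saddle point, C1, C9, C6 and O8, and the step as drawn is `C/[C:9]([C:6](N)=[O:8])=[CH:1]\N>>C[C:9]1=[C:6](N)[O:8][C@H:1]1N`. The steps classed with this one are steps that start from one molecule, taken from a public data set and computed anew; they share one pattern of bonds with it: a carbon-oxygen bond forms, a carbon-carbon single bond becomes a double bond, a carbon-carbon double bond becomes a single bond and a carbon-oxygen double bond becomes a single bond. The sorting looks at the changing bonds and at which of them share an atom, at nothing beyond in the molecule; the members hold up to 8 non-hydrogen atoms. The starting molecule is an open-chain primary amide with a carbon-carbon double bond next to its carbonyl carbon. C6 is that carbonyl carbon: it is doubly bonded to O8, carries an amino group and is bonded to C9. C9 carries a methyl group and stands in the double bond to C1. C1, the other end of that double bond, carries an amino group and one hydrogen. O8 and C1 are unbonded in the drawing, three bonds apart along the chain O8, C6, C9, C1. C1-O8 forms. C9-C1 drops to a single bond, C6-C9 rises to a double bond, and C6-O8 drops to a single bond. The product is a four-membered ring containing one oxygen, an oxete. C1 is now a saturated stereocentre bearing O8, C9, an amino group and hydrogen; O8 is a ring oxygen between C1 and C6; C6 bears an amino group and has the new ring double bond to C9, which bears the methyl group. One level throughout, B3LYP-D3(BJ)/def2-SVP, gas phase, geometries and harmonic frequencies included; in this class one molecule passes through the saddle point; each barrier is taken from the minimum at the reactant end of the path. The zero-point energy is the vibrational energy left at absolute zero; the saddle point's share less the starting point's is added to the electronic barrier. This step has an electronic barrier of 44.0 kcal/mol; with zero-point energy it stands at 43.3 kcal/mol: a correction of -0.7 kcal/mol. In the 108 steps counted for this class the median correction is -0.9 kcal/mol, four in five from -1.6 kcal/mol to -0.3 kcal/mol; this step's correction lies inside that range. The rule to carry over: electronic barrier less 0.9 kcal/mol gives the barrier with zero-point energy, within 0.7 kcal/mol for at least four in five counted steps. The rule's answer for this step is 43.1 kcal/mol, the calculated barrier 43.3 kcal/mol; they part by 0.2 kcal/mol: inside the margin.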